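`CN=[C:3]=[N:7]C.FC(F)[C:5](=[O:4])[OH:8]`

Study notes on one step, read straight off the drawing. C3 sits between two nitrogens, N7 and an unlabelled one, and each nitrogen carries a methyl group. C5 is the carboxyl carbon and carries a difluoromethyl group; O4 is its carbonyl oxygen, and O8 is its hydroxyl oxygen, holding H8. The step as drawn: `CN=[C:3]=[N:7]C.FC(F)[C:5](=[O:4])[OH:8]>>C/N=[C:3](/[NH:7]C)[O:4][C:5](C(F)F)=[O:8]`. As drawn, from left to right, this step is an addition of a carboxylic acid to a carbodiimide over a ring of six, giving the O-acylisourea. The left side has two molecules: dimethylcarbodiimide, with C3 doubly bonded to both nitrogens, and difluoroacetic acid. The right side has one molecule, holding every atom of the two. C3-O4 forms, joining the carbodiimide carbon to the acid's carbonyl oxygen. N7-H8 forms as well. O8-H8 breaks, and H8 passes from O8 to N7. N7-C3 drops to a single bond. O4-C5 drops to a single bond. C5-O8 rises to a double bond. In the product, C3 bears single bonds to O4 and N7 and a double bond to the unlabelled nitrogen. N7 holds C3, a methyl group and H8. O4 bridges C3 and C5. O8 is now a carbonyl oxygen on C5, with no hydrogen. One set of geometries, optimised at B3LYP-D3(BJ)/def2-SVP, serves both levels; each reaction energy is taken between the separate, relaxed molecules of the two sides; all energies are electronic energies in the gas phase. At M06-2X/def2-TZVP this step's reaction energy is -18.0 kcal/mol; at ωB97M-V/def2-TZVP it is -19.0 kcal/mol, a shift of -1.0 kcal/mol. Within the class, over 49 counted steps, the median shift is -1.0 kcal/mol, with eight of ten between -1.3 kcal/mol and -0.8 kcal/mol; among those counted, this step lies inside that span. For a further step in this class, the class's rule gives its reaction energy at ωB97M-V/def2-TZVP as the one at M06-2X/def2-TZVP less 1.0 kcal/mol, usually to within 0.3 kcal/mol, that span's farthest reach from its median; the margin is on the shift between the two levels alone, not on how accurate either level is. Worked on this step, -18.0 kcal/mol less 1.0 kcal/mol makes -19.0 kcal/mol: the value at ωB97M-V/def2-TZVP, to the tenth.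

How often such an estimate holds was counted on some computed cases of the class; for further cases it may hold less often.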